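What could the forecaster see? The structures, the bonds that change, the level and the medium. What could it not see? Any number of the calculation. Put yourself in its seat and read the reaction as drawn: `C[C:9](=[O:5])[C:6]1(C)[NH:8][CH:3]1C>>C/[C:9]([OH:5])=[C:6](C)/[N:8]=[CH:3]/C`.

On the left you have a ring of three atoms, N8, C6 and C3. C6 carries a methyl group and an acetyl group, whose carbonyl carbon is C9 and whose oxygen is O5. C3 carries a methyl group, and N8 carries H8. On the right the ring is gone. O5-H8 forms, N8-H8 breaks and C6-C3 breaks. C3-N8 rises to a double bond, C9-C6 rises to a double bond, and C9-O5 drops to a single bond. H8, O5, C9, C6, C3 and N8 are the reacting atoms, and at the transition state they form a ring of six atoms.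

What would you say from this alone? The forecaster reasoned that all of this would happen in one cyclic shift. The forecaster thought that the acetyl group would supply the oxygen that collects the hydrogen. The forecaster judged that a hydrogen shift between nitrogen and oxygen in such an array should be fairly easy. The main cost was thought to lie in stretching the ring bond and in bending the hydrogen into position. The three-membered ring was thought to lower the price of the stretching. Still, the hydrogen would have a fair distance to travel and the carbonyl would have to pyramidalise slightly, and the forecaster concluded that a barrier should remain. At the saddle point the forecaster pictured the ring bond as substantially broken and the hydrogen as roughly midway between N8 and O5. The transition state should then sit near the middle of the path.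

Now to the computed path, and to its shape. The path runs in one stage. Before any energy, you need the convention: energies are given in electronic energy at ωB97M-V/def2-TZVP//B3LYP-D3(BJ)/def2-SVP in the gas phase, unless something else is named, and a barrier is counted from the minimum at the reactant end of the path.

How high is the climb? The calculation gives a 54.4 kcal/mol barrier in electronic energy above the minimum at the reactant end of the path at ωB97M-V/def2-TZVP//B3LYP-D3(BJ)/def2-SVP in the gas phase. The blind forecast of 33.0 kcal/mol for the barrier in electronic energy above the minimum at the reactant end of the path at ωB97M-V/def2-TZVP//B3LYP-D3(BJ)/def2-SVP in the gas phase came out 21.4 kcal/mol too low. The step as a whole comes with a reaction energy in electronic energy between the minima at the two ends of the path at ωB97M-V/def2-TZVP//B3LYP-D3(BJ)/def2-SVP in the gas phase that comes to -2.0 kcal/mol.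

Now the hydrogen on its way across. The computed path opens with N8-H8 measuring 1.02 Å at the reactant end of the path, and the saddle point has N8-H8 measuring 1.69 Å at the transition state. The forecast of 1.25 Å for N8-H8 came out 0.44 Å too short. At the receiving oxygen, the optimised structure of the saddle point shows O5-H8 measuring 1.04 Å, and the other end of the path has O5-H8 measuring 0.99 Å at the product end of the path. Then the ring bond: you start from C6-C3 measuring 1.51 Å at the reactant end of the path and arrive at C6-C3 measuring 1.84 Å at the transition state. The forecast of 2.15 Å for C6-C3 came out 0.31 Å too long.

What moves across the saddle point? The structure there has a single imaginary frequency of 584i cm-1. Of the stretching of the three forming and breaking bonds in the imaginary mode, N8-H8 makes up 69%, and of the stretching of the three forming and breaking bonds in the imaginary mode, C6-C3 makes up 21%.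

One more convention comes in here: by bond order is meant the Wiberg bond order in the IAO basis, by charge the IAO charge, at B3LYP-D3(BJ)/def2-SVP. How far has each bond come? At the saddle point you find O5-H8 with a bond order of 0.67 at the transition state, N8-H8 with a bond order of 0.19 and C6-C3 with a bond order of 0.45. The bond order of C6-C3 at the transition state, 0.45, is larger than that of N8-H8, 0.19. The three bonds that change their order show C3-N8 with a bond order of 1.35 at the transition state, C9-C6 with a bond order of 1.42 and C9-O5 with a bond order of 1.23. In terms of progress, O5-H8 stands at 87% of its change in bond order, and N8-H8 stands at 88% of its change in bond order. C6-C3 stands at 52% of its change in bond order. Along the path N8-H8 and O5-H8 change together, and along the path C6-C3 lags behind N8-H8. The three forming and breaking bonds have made 76% of their change in bond order on average at the transition state, with a synchronicity of 0.84 at the transition state.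

Where, then, does the saddle point stand on the path? The blind forecast that the transition state would be central does not hold: this is a late transition state.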